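Which bonds have to be made, which ones change in `C=CC[N+:8](=[CH2:5])[O-:3].CC(C)[C:2]#[CH:7]>>C=CC[N:8]1[CH2:5][CH:7]=[C:2](C(C)C)[O:3]1`, and what do I allow for on its barrier?

Two bonds have to be made, C5-C7 and O3-C2, and both of them join the two molecules. As drawn, from left to right, this step is a 1,3-dipolar cycloaddition of a nitrone to an alkyne.

Take the nitrone, `C=CC[N+:8](=[CH2:5])[O-:3]`, atom by atom. N8 carries the formal positive charge and has three neighbours: C5, a methylene carbon joined to it by a double bond; O3, joined by a single bond and carrying the formal negative charge; and the saturated carbon of an allyl group. The carbon-carbon double bond of that allyl group lies outside the reacting atoms and is drawn unchanged on both sides of the arrow.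

The alkyne, `CC(C)[C:2]#[CH:7]`, is a terminal one: C7 bears one hydrogen, C2 bears an isopropyl group, and a triple bond joins them.

The pairing of the atoms can be read directly from the labels. The methylene carbon C5 bonds to C7, the alkyne carbon with the hydrogen, and the oxygen O3 bonds to C2, the alkyne carbon with the isopropyl group. C5-N8 drops to a single bond, and C7-C2, triple in the alkyne, is a double bond in the product. N8-O3 is drawn as a single bond on both sides.

The product, `C=CC[N:8]1[CH2:5][CH:7]=[C:2](C(C)C)[O:3]1`, has one new ring of five atoms, closed by C5-C7 and O3-C2. It carries no formal charges, and its ring double bond has the hydrogen on C7 and the isopropyl group on C2.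

Counted from the separated molecules: electronic energies, gas phase, geometries from B3LYP-D3(BJ)/def2-SVP throughout. This step's barrier reads 13.0 kcal/mol at B3LYP/def2-SVP and 6.5 kcal/mol at B3LYP-D3(BJ)/def2-SVP, a move by -6.5 kcal/mol. Eight of ten of the 194 steps of its class computed alike show a move between -9.1 kcal/mol and -6.1 kcal/mol, with a median of -7.7 kcal/mol: this step lies inside that span. A next step of this class computed alike: its barrier at B3LYP/def2-SVP plus the class's median, give or take 1.6 kcal/mol, is what to expect at B3LYP-D3(BJ)/def2-SVP: it held in eight of ten or more of these steps. For this step the sum is 5.3 kcal/mol and the barrier at B3LYP-D3(BJ)/def2-SVP 6.5 kcal/mol: 1.2 kcal/mol apart, within the allowance.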